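`C1COC([C:2]#[N+:7][S-:5])O1.c1coc([CH:3]=[O:1])n1`

Two bonds have to be made, C2-C3 and S5-O1, and you can find all four of their atoms in this reaction: `C1COC([C:2]#[N+:7][S-:5])O1.c1coc([CH:3]=[O:1])n1>>c1coc([C@H:3]2[C:2](C3OCCO3)=[N:7][S:5][O:1]2)n1`. As drawn, from left to right, this step is a 1,3-dipolar cycloaddition of a nitrile sulfide to a carbonyl group. This way round is one of two ways in which these two partners could add; calculation alone does not settle which way such partners take in an experiment.

Start with the left-hand molecule, `[S-:5][N+:7]#[C:2]C1OCCO1`. What do you see in it? A chain of three atoms, C2, N7 and S5, with a triple bond C2-N7, a formal positive charge on N7 and a formal negative charge on S5. And what does C2 carry at its free end? A dioxolane ring: five members, with two oxygens and two methylene carbons, joined to C2 through the ring carbon that stands between the two oxygens.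

Now look at the partner, `[O:1]=[CH:3]c1ncco1`. This one is an aldehyde. Its carbon C3 bears one hydrogen, a double bond to O1 and an oxazole ring, attached at the ring carbon that stands between the ring oxygen and the ring nitrogen.

Which ends meet? C2 of the chain bonds to C3, and S5 at the far end of the chain bonds to O1. You will find no bond that breaks outright in this drawing. Instead, C3-O1 drops to a single bond, and C2-N7 goes from a triple to a double bond.

What is new in the product, `c1coc([C@@H:3]2[O:1][S:5][N:7]=[C:2]2C2OCCO2)n1`? It has a five-membered ring of C3, C2, N7, S5 and O1. C3 is now a stereocentre, bearing hydrogen, the oxazole ring, C2 and O1, and the formal charges are gone.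

In this class two molecules meet at the saddle point; its barriers here are measured from the separated molecules, at B3LYP-D3(BJ)/def2-SVP, on that level's own geometries and harmonic frequencies, each gas ideal at 1 atm, 298.15 K. To reach a free energy of activation the electronic barrier is corrected for zero-point energy, for thermal enthalpy and, through minus the temperature times its change, for entropy. +13.9 kcal/mol: that is the correction of this step, whose barrier is 8.6 kcal/mol in electronic energy and 22.5 kcal/mol in free energy. +13.5 kcal/mol is the entropy term by itself: where two molecules moved and turned freely, one unit does so at the saddle point, and the rest has become vibration. 52 of this class's steps give a median correction of +13.8 kcal/mol; their middle four fifths span +12.3 kcal/mol to +15.1 kcal/mol; the step told here lies inside that range. With only the electronic barrier of a further step in hand: add 13.8 kcal/mol, keep 1.5 kcal/mol as margin; at least four of five counted steps lay inside. Checked on this step itself: 22.4 kcal/mol from the rule, 22.5 kcal/mol from the calculation, a distance of 0.1 kcal/mol, inside the margin.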